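In `[CH3:1][CH2:5][S@@:9](C)=[N:3]S(=O)(=O)c1ccccc1F` the sulfur S9 carries a methyl group and an ethyl group and is drawn with a double bond to N3, and N3 bears an arylsulfonyl group whose benzene ring has a fluorine ortho to the sulfonyl group. Within the ethyl group, C5 is the methylene carbon bonded to S9, and C1 is the methyl carbon, which holds H1 and two further hydrogens. With labels on the reacting atoms, the whole step is `C[S@:9]([CH2:5][CH3:1])=[N:3]S(=O)(=O)c1ccccc1F>>[CH2:1]=[CH2:5].C[S:9][NH:3]S(=O)(=O)c1ccccc1F`. As drawn, from left to right, this step is a syn elimination of a sulfilimine over five centres, the nitrogen taking the beta hydrogen, giving an alkene and a sulfenamide. One molecule stands on the left and two stand on the right. One of the two is ethene, `[CH2:1]=[CH2:5]`, built from C1 and C5, each with two hydrogens and with no other substituent. The other is the sulfenamide `C[S:9][NH:3]S(=O)(=O)c1ccccc1F`, which holds S9 and N3. The one new bond on the product side is H1-N3, and N3 now carries a hydrogen. Two bonds are gone: H1-C1 and C5-S9. C1-C5, drawn single in the ethyl group, rises to a double bond. The sulfur-nitrogen link between S9 and N3 is drawn double on the left and single on the right. The five centres are H1, C1, C5, S9 and N3. S9 is drawn as a stereocentre in the reactant and has no stereo mark in the sulfenamide. In this class one molecule becomes two; each reaction energy is the difference between the separate, relaxed molecules of the two sides: what the product side has, less what the reactant side has; everything here is at B3LYP-D3(BJ)/def2-SVP in the gas phase, the geometries and harmonic frequencies too. This step's reaction energy: 2.4 kcal/mol in electronic energy, -0.6 kcal/mol with zero-point energy; the correction is -3.0 kcal/mol. Zero-point energy is what vibrations hold even at absolute zero; where one molecule splits, some of its vibrations turn into translation and rotation of the two parts, which takes from the product side's zero-point energy. Class aside, over 8,144 computed steps in which one molecule becomes two, none larger than 24 non-hydrogen atoms, the corrections have their median at -3.8 kcal/mol; -5.0 kcal/mol to -2.4 kcal/mol holds four in five; for a step whose class is not counted, that gives: electronic reaction energy less 3.8 kcal/mol, margin 1.4 kcal/mol. Within the class, over 39 counted steps, the correction has its median at -2.9 kcal/mol; -3.1 kcal/mol to -2.3 kcal/mol holds four of five; this step lies inside that range. To estimate the reaction energy with zero-point energy of a further step of this class, take 2.9 kcal/mol off its electronic reaction energy and allow 0.6 kcal/mol (how far that range reaches from its median); it is the correction's spread that the margin measures: how accurate the reaction energy is at this level is another matter. On this step, by the count of molecules alone, 2.4 kcal/mol less 3.8 kcal/mol gives -1.4 kcal/mol, 0.8 kcal/mol from the computed -0.6 kcal/mol: inside the count's margin of 1.4 kcal/mol. By the class's median, 2.4 kcal/mol less 2.9 kcal/mol, the estimate for this step is -0.5 kcal/mol: a gap of 0.1 kcal/mol to the computed -0.6 kcal/mol, inside the class's margin of 0.6 kcal/mol; on this step the class's rule is the closer of the two. This step's electronic reaction energy is better taken from ωB97M-V/def2-TZVP, which on the same geometries gives +7.0 kcal/mol. With zero-point energy that makes +4.0 kcal/mol, which is uphill, not downhill.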